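Notes to self on this step. The forecaster could see the structures, the bonds that change, the level, the medium and the question asked, and it saw no number from the calculation. Here is the step as drawn: `O=C1CC[N+:8](=[CH2:6])[N-:2]1.C/[CH:7]=[CH:1]/C=O>>C[C@@H:7]1[N:2]2C(=O)CC[N:8]2[CH2:6][C@H:1]1C=O`. As drawn, from left to right, this step is a 1,3-dipolar cycloaddition of an azomethine imine to an alkene. Partner A is `[CH2:6]=[N+:8]1CCC(=O)[N-:2]1`, which bears N2, C6 and N8, and partner B is `C/[CH:7]=[CH:1]/C=O`, which bears C1 and C7.

Read the drawing first. In partner A, N8 carries the positive charge and a double bond to the methylene carbon C6, while its ring neighbour N2 carries the negative charge and is bonded to the ring carbonyl carbon. In partner B, C7 bears the methyl group and C1 bears the formyl group, with a double bond between them. Two bonds form, C6-C1 and N2-C7. C6-N8 drops to a single bond and C1-C7 drops to a single bond, so a new ring closes through N8 and N2.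

The forecaster pictured N2 as a nucleophilic nitrogen meeting the most electrophilic carbon at C7. It reasoned that N2-C7 should be the more advanced contact, though the methyl group on C7 should keep it somewhat longer. C6-C1 should trail, since the forecaster thought the orbitals of its two carbons would interact more weakly at this stage. The forecaster argued that the cyclic amide would make the dipole costly to disrupt, and that the methyl group would slow attack at C7. The forecaster expected these costs to show up in the barrier above the complex of the two partners. It also expected both forming bonds to be still long and the saddle point to lie toward the early side of the path.

Now the calculated path. Unless the sentence names something else, read every energy as electronic energy at ωB97M-V/def2-TZVP on geometries from B3LYP-D3(BJ)/def2-SVP in the gas phase and every barrier as measured from the complex of the two partners. The saddle point has a single imaginary frequency of 399i cm-1, and along the path the bonds change in one stage. The climb to it comes out as a barrier of 11.5 kcal/mol above the complex of the two partners, in electronic energy at ωB97M-V/def2-TZVP//B3LYP-D3(BJ)/def2-SVP in the gas phase. The blind forecast of 13.5 kcal/mol for the barrier in electronic energy above the complex of the two partners at ωB97M-V/def2-TZVP//B3LYP-D3(BJ)/def2-SVP in the gas phase proved 2.0 kcal/mol too high, which counts as a hit. Over the whole path the calculation gives a reaction energy of -30.8 kcal/mol between the minima at the two ends of the path, in electronic energy at ωB97M-V/def2-TZVP//B3LYP-D3(BJ)/def2-SVP in the gas phase.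

Next, the cost of bending the partners. The electronic distortion energy of partner A at B3LYP-D3(BJ)/def2-SVP in the gas phase, 10.6 kcal/mol, is smaller than that of partner B, 13.4 kcal/mol. Set against that stands an electronic interaction energy of -26.2 kcal/mol between the two distorted partners at the transition state at B3LYP-D3(BJ)/def2-SVP in the gas phase. On the orbital side, the gap from the HOMO of partner B to the LUMO of partner A at B3LYP-D3(BJ)/def2-SVP, 5.3 eV, is larger than the gap from the HOMO of partner A to the LUMO of partner B at B3LYP-D3(BJ)/def2-SVP, 4.4 eV.

Now charge. The charges are IAO charges and the bond orders are of Wiberg's kind, in the IAO basis, at B3LYP-D3(BJ)/def2-SVP. Across the two partners, partner A has given up 0.13 e of charge at the transition state, and partner B has taken up 0.13 e of charge at the transition state. N2 shows a charge of -0.34 e on N2 at the reactant end of the path, then a charge of -0.26 e on N2 at the transition state. C1 shows a charge of -0.23 e on C1 at the reactant end of the path, then a charge of -0.27 e on C1 at the transition state.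

Back to the geometry. The new carbon-carbon bond shows a C6-C1 distance of 2.32 Å and a C6-C1 distance of 1.56 Å at the product end of the path. The blind forecast of 2.35 Å for C6-C1 at the transition state proved 0.03 Å too long, which counts as a hit. The new nitrogen-carbon bond shows an N2-C7 distance of 1.97 Å and an N2-C7 distance of 1.46 Å at the product end of the path. The blind forecast of 2.15 Å for N2-C7 at the transition state proved 0.18 Å too long.

Bond orders at the same geometry come to a bond order of 0.30 for C6-C1 and a bond order of 0.46 for N2-C7. The two old bonds stand at a bond order of 1.43 for C6-N8 and a bond order of 1.33 for C1-C7. How far have the new bonds come? C6-C1 has covered 31% of the way to its product bond order, and N2-C7 has covered 47% of the way to its product bond order. On average the two forming bonds stand at 39% of their change in bond order. The blind forecast that the transition state would be early holds: the saddle point is early.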